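`[CH2:9]=[N+:1]=[N-:8].C[C:4](C)=[CH:2]C=O`

Notes to self on the diazomethane cycloaddition. Bonds to make: C9-C2 forms and N8-C4 forms. No bond breaks outright. In the drawn structures C9-N1 drops to a single bond and C2-C4 drops to a single bond. N1-N8 is drawn double on both sides, so I leave it alone.

The partners are `[CH2:9]=[N+:1]=[N-:8]` and `C[C:4](C)=[CH:2]C=O`. In the alkene, C4 carries the two methyl groups and C2 carries the aldehyde group. The methylene end C9 goes to C2, the terminal nitrogen N8 goes to C4. The product is `C[C:4]1(C)[N:8]=[N:1][CH2:9][C@@H:2]1C=O`, a ring of five members as drawn: C4, N8, N1, C9, C2. The whole step reads `[CH2:9]=[N+:1]=[N-:8].C[C:4](C)=[CH:2]C=O>>C[C:4]1(C)[N:8]=[N:1][CH2:9][C@@H:2]1C=O`.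

At the saddle point the reacting atoms form a ring of five atoms, and the aldehyde's carbonyl group is turned s-trans to the reacting C2-C4 double bond. The saddle point and the minima on both sides were optimised at B3LYP-D3(BJ)/def2-SVP in the gas phase; every other level below is a single point on those structures.

Questions to keep open while reading on. How high is the barrier at the level of the geometries? What does each of the other levels give for this saddle point? Which way, and by how much, does each one shift the number?

Convention before any energy: what follows is electronic energy at B3LYP-D3(BJ)/def2-SVP in the gas phase wherever nothing else is named, with each barrier counted from the separated molecules.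

For the level of the geometries the calculation gives a barrier of 13.7 kcal/mol in electronic energy above the separated molecules at B3LYP-D3(BJ)/def2-SVP in the gas phase. Keeping the name of the method and changing the basis set comes out as a barrier of 11.7 kcal/mol in electronic energy above the separated molecules at B3LYP-D3(BJ)/6-31G(d)//B3LYP-D3(BJ)/def2-SVP in the gas phase. The next level has a barrier of 12.6 kcal/mol in electronic energy above the separated molecules at PBE0-D3(BJ)/def2-SVP//B3LYP-D3(BJ)/def2-SVP in the gas phase. Then comes a barrier of 15.7 kcal/mol in electronic energy above the separated molecules at ωB97M-V/def2-TZVP//B3LYP-D3(BJ)/def2-SVP in the gas phase. The last pair of levels starts with a barrier of 15.7 kcal/mol in electronic energy above the separated molecules at ωB97X-D/6-311+G(d,p)//B3LYP-D3(BJ)/def2-SVP in the gas phase. It ends with a barrier of 17.9 kcal/mol in electronic energy above the separated molecules at ωB97X-D/def2-TZVP//B3LYP-D3(BJ)/def2-SVP in the gas phase.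

Reaction energies, same order of levels. The starting entry is a reaction energy of -29.2 kcal/mol in electronic energy between the separate, relaxed molecules of the two sides at B3LYP-D3(BJ)/def2-SVP in the gas phase. With the other basis set I note a reaction energy of -33.1 kcal/mol in electronic energy between the separate, relaxed molecules of the two sides at B3LYP-D3(BJ)/6-31G(d)//B3LYP-D3(BJ)/def2-SVP in the gas phase. Next is a reaction energy of -37.5 kcal/mol in electronic energy between the separate, relaxed molecules of the two sides at PBE0-D3(BJ)/def2-SVP//B3LYP-D3(BJ)/def2-SVP in the gas phase. After that stands a reaction energy of -36.8 kcal/mol in electronic energy between the separate, relaxed molecules of the two sides at ωB97M-V/def2-TZVP//B3LYP-D3(BJ)/def2-SVP in the gas phase. The remaining two are a reaction energy of -36.3 kcal/mol in electronic energy between the separate, relaxed molecules of the two sides at ωB97X-D/6-311+G(d,p)//B3LYP-D3(BJ)/def2-SVP in the gas phase and a reaction energy of -33.6 kcal/mol in electronic energy between the separate, relaxed molecules of the two sides at ωB97X-D/def2-TZVP//B3LYP-D3(BJ)/def2-SVP in the gas phase.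

Now the shifts of the barrier against the level of the geometries, same order again. Going from B3LYP-D3(BJ)/def2-SVP to B3LYP-D3(BJ)/6-31G(d)//B3LYP-D3(BJ)/def2-SVP, in electronic energy in the gas phase, lowers the barrier, counted from the separated molecules, by 2.0 kcal/mol. Going from B3LYP-D3(BJ)/def2-SVP to PBE0-D3(BJ)/def2-SVP//B3LYP-D3(BJ)/def2-SVP, in electronic energy in the gas phase, lowers the barrier, counted from the separated molecules, by 1.1 kcal/mol. Going from B3LYP-D3(BJ)/def2-SVP to ωB97M-V/def2-TZVP//B3LYP-D3(BJ)/def2-SVP, in electronic energy in the gas phase, raises the barrier, counted from the separated molecules, by 2.0 kcal/mol. Going from B3LYP-D3(BJ)/def2-SVP to ωB97X-D/6-311+G(d,p)//B3LYP-D3(BJ)/def2-SVP, in electronic energy in the gas phase, raises the barrier, counted from the separated molecules, by 1.9 kcal/mol. Going from B3LYP-D3(BJ)/def2-SVP to ωB97X-D/def2-TZVP//B3LYP-D3(BJ)/def2-SVP, in electronic energy in the gas phase, raises the barrier, counted from the separated molecules, by 4.1 kcal/mol.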